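Put yourself where the forecaster stood. It could see the structures, the bonds that change, the level and the medium, and it could see no number from the calculation. Look at what lay in front of it: `[N-:6]=[N+:4]=[O:3].CS(=O)(=O)[C:5](C)=[CH2:2]>>CS(=O)(=O)[C@:5]1(C)[O:3][N:4]=[N:6][CH2:2]1`. As drawn, from left to right, this step is a 1,3-dipolar cycloaddition of nitrous oxide to an alkene. Partner A is `[N-:6]=[N+:4]=[O:3]`, which bears O3, N4 and N6, and partner B is `[CH2:2]=[C:5](C)S(C)(=O)=O`, which bears C2 and C5.

Read the drawing with me. In partner A the chain runs from O3 through N4 to N6, so O3 and N6 are its two ends. In partner B, C5 carries a methyl group and the methylsulfonyl group, and C2 is the methylene end of the double bond. Two bonds form, O3-C5 and N6-C2, and a ring of five atoms closes.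

What would you make of that? The forecaster reasoned that partner A was a poor dipole, with a modestly nucleophilic nitrogen end and a reluctant oxygen end, a ranking that is probably mistaken, since the oxygen is usually taken as the nucleophilic end of nitrous oxide. It expected the sulfonyl group to draw electron density away from the double bond, which would make C2 the site most eager for a nucleophile. Going by that doubtful ranking, the forecaster judged N6 to be the more nucleophilic end, and it expected the N6-C2 contact to be the shorter of the two at the transition state. The O3-C5 contact should stay the longer one, since on that premise O3 would be the weaker nucleophile.

And the climb? The forecaster reasoned that the dipole was stable and unreactive. It expected the frontier orbital gap to stay large even with the activated alkene, and it guessed a figure for the barrier above the complex of the two partners. The forecaster judged the reaction only moderately exothermic because the product ring would hold a weak nitrogen-oxygen bond. The forecaster concluded that the transition state should be central.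

Now open the calculation, starting with the geometry. The saddle point carries a single imaginary frequency of 476i cm-1. Take the oxygen side: the optimised structure has an O3-C5 distance of 2.13 Å at the transition state. The forecast of 2.40 Å for O3-C5 proved 0.27 Å too long. On the nitrogen side you find an N6-C2 distance of 1.96 Å. The forecast of 2.10 Å for N6-C2 proved 0.14 Å too long, which counts as a hit. For scale, the closed ring has an O3-C5 distance of 1.41 Å at the product end of the path and an N6-C2 distance of 1.46 Å.

Next comes the electronic side: bond orders are Wiberg bond orders in the IAO basis and charges are IAO charges, at B3LYP-D3(BJ)/def2-SVP. How far have the two new bonds come? At the saddle point you read O3-C5 with a bond order of 0.30 at the transition state and N6-C2 with a bond order of 0.46. Inside the two partners you can read O3-N4 with a bond order of 1.39, C5-C2 with a bond order of 1.47 and N6-N4 with a bond order of 2.10. O3-C5 stands at 31% of its change in bond order, and N6-C2 stands at 46% of its change in bond order. The two forming bonds have made 39% of their change in bond order on average. The blind forecast that the transition state would be central does not hold: this is an early transition state.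

What does the motion across the saddle point look like? O3-C5 makes up 34% of the stretching of the two forming bonds in the imaginary mode, and N6-C2 makes up 66% of the stretching of the two forming bonds in the imaginary mode. Along the path the bonds change in one stage, and the saddle point has a synchronicity of 0.80 at the transition state. Which way has charge moved between the partners? Partner A has taken up 0.14 e of charge at the transition state, and partner B has given up 0.14 e of charge at the transition state.

Now for the energies, and you need the ground rules for them: here the level is ωB97M-V/def2-TZVP//B3LYP-D3(BJ)/def2-SVP in the gas phase, energies are told in electronic energy and a barrier is measured from the complex of the two partners, save where something else is named. What does it cost to bring the partners into the shape they have at the saddle point, and what do they pay back? The 33.7 kcal/mol of electronic energy to distort partner A, the 10.2 kcal/mol of electronic energy to distort partner B and the electronic interaction energy of -21.2 kcal/mol between them add up to the barrier of 22.7 kcal/mol in electronic energy above the separated molecules at B3LYP-D3(BJ)/def2-SVP in the gas phase. The step as a whole carries a -10.1 kcal/mol reaction energy in electronic energy between the minima at the two ends of the path at ωB97M-V/def2-TZVP//B3LYP-D3(BJ)/def2-SVP in the gas phase. How high is the climb from the complex? The calculation gives a barrier of 31.6 kcal/mol in electronic energy above the complex of the two partners at ωB97M-V/def2-TZVP//B3LYP-D3(BJ)/def2-SVP in the gas phase. The blind forecast of 27.0 kcal/mol for the barrier in electronic energy above the complex of the two partners at ωB97M-V/def2-TZVP//B3LYP-D3(BJ)/def2-SVP in the gas phase proved 4.6 kcal/mol too low.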